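`C[C:2]1(C)[CH:8]=[C:7](c2cccnc2)[CH:6]=[CH:1][S:4]1`

Start with the drawing. Sulfur S4 has two ring neighbours: C2 carries two methyl groups and no hydrogen, and C1 carries one hydrogen. C2 is joined to C8, C8 to C7, C7 to C6 and C6 to C1, which closes a six-membered ring. C7 carries a pyridine ring. The ring double bonds are C8-C7 and C6-C1.

The step as drawn is `C[C:2]1(C)[CH:8]=[C:7](c2cccnc2)[CH:6]=[CH:1][S:4]1>>C[C:2](C)=[CH:8]/[C:7](c1cccnc1)=[CH:6]\[CH:1]=[S:4]`.

As drawn, from left to right, this step is a six-electron ring opening of a 2H-thiopyran, in which the bond from sulfur to the saturated ring carbon breaks, to an open-chain thiocarbonyl compound with a cis middle double bond.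

Comparing the two sides, S4-C2 breaks and no bond forms. S4-C1 rises to a double bond. C2-C8 rises to a double bond. C7-C6 rises to a double bond. C8-C7 drops to a single bond. C6-C1 drops to a single bond.

How costly should that be? The forecaster reasoned that the step would trade a strong carbon-sulfur single bond and a conjugated ring for a weak carbon-sulfur double bond in a thioaldehyde. It reasoned that thioaldehydes were unstable, so it expected the open form to lie clearly above the ring. The forecaster argued that the two methyl groups on C2 would lower the barrier and soften the climb. The pyridine ring on C7 should have only a small effect on the barrier. The forecaster expected the barrier to stand somewhat above the reaction energy.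

Now for the calculation. What follows is electronic energy at ωB97M-V/def2-TZVP on geometries from B3LYP-D3(BJ)/def2-SVP in the gas phase, with each barrier counted from the reactant at its lowest located minimum, wherever nothing else is named.

The calculation gives the ring opening a 29.9 kcal/mol barrier at ωB97M-V/def2-TZVP//B3LYP-D3(BJ)/def2-SVP in the gas phase, in electronic energy, above the reactant at its lowest located minimum. As for the height of this climb, the blind forecast of 27.0 kcal/mol for the barrier in electronic energy above the reactant at its lowest located minimum at ωB97M-V/def2-TZVP//B3LYP-D3(BJ)/def2-SVP in the gas phase lies 2.9 kcal/mol under the calculated value.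

Where does the count start? The path begins at a minimum of its own, and from that point the saddle has a 29.9 kcal/mol barrier at ωB97M-V/def2-TZVP//B3LYP-D3(BJ)/def2-SVP in the gas phase, in electronic energy, above the minimum at the reactant end of the path.

Next comes the method, with the structures left untouched. On the geometries optimised at B3LYP-D3(BJ)/def2-SVP, the saddle point's and those of the minima on both sides, the barrier in electronic energy above the reactant at its lowest located minimum in the gas phase comes to 21.4 kcal/mol at B3LYP-D3(BJ)/def2-SVP, 20.6 kcal/mol at B3LYP/6-31G(d), 25.6 kcal/mol at PBE0-D3(BJ)/def2-SVP, 26.4 kcal/mol at PBE0-D3(BJ)/def2-TZVP and 29.9 kcal/mol at ωB97M-V/def2-TZVP.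

Take the comparisons one at a time, beginning with the smaller basis set and no dispersion term: set against B3LYP-D3(BJ)/def2-SVP, B3LYP/6-31G(d)//B3LYP-D3(BJ)/def2-SVP moves the barrier, counted from the reactant at its lowest located minimum, by 0.8 kcal/mol: the two values count as about the same; both barriers are in electronic energy in the gas phase. A different functional comes next: set against B3LYP-D3(BJ)/def2-SVP, PBE0-D3(BJ)/def2-SVP//B3LYP-D3(BJ)/def2-SVP raises the barrier, counted from the reactant at its lowest located minimum, by 4.2 kcal/mol; both barriers are in electronic energy in the gas phase. Same functional, new basis set: set against B3LYP-D3(BJ)/def2-SVP, PBE0-D3(BJ)/def2-TZVP//B3LYP-D3(BJ)/def2-SVP raises the barrier, counted from the reactant at its lowest located minimum, by 5.0 kcal/mol; both barriers are in electronic energy in the gas phase.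

That leaves the open-chain product.

The path ends with a reaction energy of 23.2 kcal/mol at ωB97M-V/def2-TZVP//B3LYP-D3(BJ)/def2-SVP in the gas phase, in electronic energy, between the minima at the two ends of the path.

The step also shows a reaction energy of 17.0 kcal/mol at B3LYP-D3(BJ)/def2-SVP in the gas phase, in electronic energy, between the minima at the two ends of the path.

The calculation also has a reaction energy of 17.7 kcal/mol at ωB97M-V/def2-TZVP//B3LYP-D3(BJ)/def2-SVP in the gas phase, in electronic energy, between the reactant and the product, each at its lowest located minimum.

The blind forecast of 12.0 kcal/mol for the reaction energy in electronic energy between the reactant and the product, each at its lowest located minimum at ωB97M-V/def2-TZVP//B3LYP-D3(BJ)/def2-SVP in the gas phase lies 5.7 kcal/mol under the calculated value.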